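`C/[N+:8]([CH2-:5])=[CH:2]/C#N.CC(=O)[C:4](C)=[CH2:9]`

Picture the forecaster's first thought on seeing the two structures: it reasoned that a ylide of this kind should be a reactive, high-lying dipole facing an enone that would accept electrons readily, so the orbital gap should be small. From that the forecaster expected an easy climb. It thought that two things would temper this. The forecaster argued that the cyano group on C2 would pull density out of the ylide and make it a weaker nucleophile. It reasoned also that C4, which carries a methyl group, would have to become a quaternary carbon, and that this should cost something on the way up. Allowing for attraction between the approaching fragments, the forecaster judged that the barrier should stay low but clearly positive.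

What did it say of the geometry? The forecaster pictured C9 as the open, electrophilic end of the enone, so C2 should reach it readily and C2-C9 should be the shorter of the two contacts. To the forecaster, C5-C4 would trail at the methyl-bearing carbon. The forecaster reasoned finally that a reaction building two sigma bonds from a reactive dipole should release much energy, so the saddle point would come early.

Now to the molecules themselves, and you need their names: partner A is `[CH2-:5]/[N+:8](C)=[CH:2]\C#N`, which bears C2, C5 and N8, and partner B is `[CH2:9]=[C:4](C)C(C)=O`, which bears C4 and C9. As drawn, C2-C9 forms and C5-C4 forms, and a five-membered ring with one nitrogen results. The route followed here is the exo one with the enone s-trans.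

Where do the two carbon pairs stand at the top of the path? The optimised saddle point has C2-C9 at 2.35 Å at the transition state. On that distance, the forecast of 2.20 Å for C2-C9 came out 0.15 Å too short, which counts as a hit. The other contact appears as C5-C4 at 2.37 Å. The forecast of 2.48 Å for C5-C4 came out 0.11 Å too long, which counts as a hit.

How far has the bonding come at that point? A word on the bookkeeping is needed: the bond orders are of Wiberg's kind, in the IAO basis and the charges are IAO charges, at B3LYP-D3(BJ)/def2-SVP. By this measure C2-C9 has made 32% of its change in bond order at the transition state, and C5-C4 has made 27% of its change in bond order. As for the place of the saddle point on the path, the blind forecast that the transition state would be early holds: this is an early transition state.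

What about the energy? You must know the convention before any value: the level is B3LYP-D3(BJ)/def2-TZVP//B3LYP-D3(BJ)/def2-SVP in the gas phase and the energies are given in electronic energy, unless something else is named; a barrier is counted from the separated molecules. At the geometry's own level, the calculation finds a barrier in electronic energy above the separated molecules at B3LYP-D3(BJ)/def2-SVP in the gas phase that comes to -3.1 kcal/mol. With the refined energies you get a barrier in electronic energy above the separated molecules at B3LYP-D3(BJ)/def2-TZVP//B3LYP-D3(BJ)/def2-SVP in the gas phase that comes to 0.5 kcal/mol. Regarding this height, the blind forecast of 8.5 kcal/mol for the barrier in electronic energy above the separated molecules at B3LYP-D3(BJ)/def2-TZVP//B3LYP-D3(BJ)/def2-SVP in the gas phase came out 8.0 kcal/mol too high.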